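Two molecules stand at the start: `[CH:6]#[N+:1][CH2-:4]` and `c1cncc([C:7]#[CH:5])c1`. One is a chain of three heavy atoms with N1 in the middle. C6 is drawn with a triple bond to N1 and bears one hydrogen. C4 is a methylene end with two hydrogens and the formal negative charge, and N1 has the formal positive charge. The other molecule has a triple bond between C5 and C7. C5 bears one hydrogen. C7 bears the pyridyl group, joined at a ring carbon that is not next to the ring nitrogen. Both ends of the chain carry hydrogen alone, and the two ends of the triple bond differ by the ring.

Which end of the chain meets which end of the triple bond? Two pairings are open, and two bonds form on each. Path 1 is drawn as `[CH:6]#[N+:1][CH2-:4].c1cncc([C:7]#[CH:5])c1>>c1cncc([C:7]2=[CH:5][CH:6]=[N:1][CH2:4]2)c1`. There C6-C5 forms and C4-C7 forms, which puts the pyridyl group on the ring carbon bonded to the methylene carbon C4. Path 2 is drawn as `[CH:6]#[N+:1][CH2-:4].c1cncc([C:7]#[CH:5])c1>>c1cncc([C:7]2=[CH:5][CH2:4][N:1]=[CH:6]2)c1`. There C6-C7 forms and C4-C5 forms, which puts the pyridyl group on the ring carbon bonded to C6. The products, `C1=NCC(c2cccnc2)=C1` and `C1=NCC=C1c1cccnc1`, each hold a ring of five atoms. In neither product does the new ring carry any group but the pyridyl group.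

What could be said from the structures alone? The forecaster reasoned that C6 would behave as the nucleophilic end of the chain. It reasoned that C4 would be the less nucleophilic end. The forecaster thought that the pyridyl group would polarise the triple bond and that C5 would be the more electrophilic carbon. The forecaster judged that C7 would be less receptive to attack, with the ring on it. Pairing C6 with C5 should then be the matched approach, and pairing C6 with C7 should be mismatched. The forecaster expected that path 1 would have the lower barrier.

What follows is electronic energy at ωB97M-V/def2-TZVP on geometries from B3LYP-D3(BJ)/def2-SVP in the gas phase, with each barrier counted from the separated molecules, wherever nothing else is named. The blind forecast that path 1 would have the lower barrier does not hold: the barrier in electronic energy above the separated molecules at ωB97M-V/def2-TZVP//B3LYP-D3(BJ)/def2-SVP in the gas phase on path 2, 9.0 kcal/mol, and that on path 1, 8.6 kcal/mol, are about the same.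

What do the two saddle points look like? On each path the new bonds join a carbon of the chain to a carbon of the triple bond, and the labels tell the pairs apart. C4-C7 at the transition state of path 1, 2.59 Å, is longer than C6-C5, 2.32 Å. On the other fork, C6-C7 at the transition state of path 2, 2.54 Å, is longer than C4-C5, 2.37 Å.

How do the two barriers stand against each other? The barrier in electronic energy above the separated molecules at ωB97M-V/def2-TZVP//B3LYP-D3(BJ)/def2-SVP in the gas phase of path 1 and that of path 2 lie 0.4 kcal/mol apart, which counts as about the same. Path 1 and path 2 lie too close to name a winner.

How far along the way to the products are the saddle points? Bond orders are Wiberg bond orders in the IAO basis, at B3LYP-D3(BJ)/def2-SVP. The transition state is early in both paths. Set side by side, the two paths are about the same in the mean share of their change in bond order that the two forming bonds have made and the synchronicity, all at the transition state.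

What lies at the end of each path? Both reactions end in the rings drawn above, and in both rings C6 and N1 are drawn with a double bond, as are C5 and C7. The reaction energy in electronic energy between the separate, relaxed molecules of the two sides at ωB97M-V/def2-TZVP//B3LYP-D3(BJ)/def2-SVP in the gas phase on path 2, -94.9 kcal/mol, and that on path 1, -95.8 kcal/mol, are about the same.

The last question is how the two barriers compare with the energies of the geometry optimisations themselves. The barrier in electronic energy above the separated molecules at B3LYP-D3(BJ)/def2-SVP in the gas phase on path 2, 6.5 kcal/mol, is higher than that on path 1, 5.4 kcal/mol.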